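Which bonds change in the step `CC(C)C[C:9](=[CH2:6])[CH2:1][Se@:8](C)=[O:5]>>CC(C)C[C:9]([CH2:6][O:5][Se:8]C)=[CH2:1]`, how high is its barrier, where does that barrier stand among steps of its kind, and what allowance does a next step of the kind need?

The bond to be made is C6-O5, and the bond to be broken is C1-Se8. The step drawn here, read from left to right, is a [2,3]-sigmatropic rearrangement of an allylic sulfoxide or selenoxide (the Mislow-Evans type).

The reactant `[CH2:6]=[C:9](CC(C)C)[CH2:1][Se@:8](C)=[O:5]` is an allylic selenoxide. Its selenium atom, Se8, is drawn as a stereocentre and carries three groups: a methyl group, the oxygen O5 by a double bond, and the methylene carbon C1. C1 is joined to C9, the inner carbon of a terminal alkene whose outer end is the methylene carbon C6. Besides C1 and C6, C9 bears an isobutyl group, attached through its methylene carbon. C1 and C6 carry only hydrogen beyond the atoms named.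

The oxygen O5 stands at one end of the chain O5, Se8, C1, C9, C6, and C6 stands at the other, so the new bond C6-O5 joins the two ends of that chain. At the saddle point these five reacting atoms form a ring. Three further bonds change in the same step: C9-C1 rises to a double bond, C6-C9 drops to a single bond, and Se8-O5 drops to a single bond.

The selenium of the product `[CH2:1]=[C:9]([CH2:6][O:5][Se:8]C)CC(C)C` is drawn with no stereocentre. New in this product are an oxygen link and a terminal alkene at the other end of the allyl unit: C6 now bears O5, O5 bridges C6 and Se8, and C1 is the methylene end of the double bond to C9.

Gas phase, electronic energies, barriers from the reactant at its lowest located minimum; the geometries come from B3LYP-D3(BJ)/def2-SVP. This step's barrier reads 11.4 kcal/mol at B3LYP-D3(BJ)/def2-SVP and 18.3 kcal/mol at ωB97M-V/def2-TZVP, a move by +6.9 kcal/mol. Of its class 99 steps are computed alike: for them that move has a median of +12.1 kcal/mol, and eight of ten lie between +7.3 kcal/mol and +13.6 kcal/mol: this step lies under the lower end of that span. What to allow for on a next step of this class computed alike: 4.8 kcal/mol around the barrier at B3LYP-D3(BJ)/def2-SVP with the class's median added, as in eight of ten or more of these steps. This step's own sum, 23.5 kcal/mol, misses its barrier at ωB97M-V/def2-TZVP by 5.2 kcal/mol: more than the allowance; with nothing added the two barriers lie 6.9 kcal/mol apart; this step is itself among the 99 steps counted.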